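`C/[N:6]=[C:5](C(F)(F)F)/[CH:3]=[CH:4]\[O:7][SiH:8](C)C>>C[N:6](/[C:5](C(F)(F)F)=[CH:3]\[CH:4]=[O:7])[SiH:8](C)C`

`C/[N:6]=[C:5](C(F)F)/[CH:3]=[CH:4]\[O:7][SiH:8](C)C>>C[N:6](/[C:5](C(F)F)=[CH:3]\[CH:4]=[O:7])[SiH:8](C)C`

As drawn, from left to right, either reaction is a 1,5-shift of a silyl group from oxygen to nitrogen.

The single change between the two structures is in the group on C5: the trifluoromethyl member has three fluorine atoms on the carbon attached there, the difluoromethyl member two fluorine atoms and a hydrogen. All else in the drawing is common to the two. Each reactant is an open chain that joins an imine to a silyl enol ether. N6 bears a methyl group and is doubly bonded to C5; C5 is joined to C3; C3 is doubly bonded to C4; C4 is joined to O7, and O7 carries Si8, the silicon of a dimethylsilyl group. In the same step for both members, the N6-Si8 bond forms and the O7-Si8 bond breaks. C5-C3 rises to a double bond, C4-O7 rises to a double bond, N6-C5 drops to a single bond and C3-C4 drops to a single bond. The varied group is bonded to C5, an atom at which no bond is drawn as formed or broken, and C5 stands next to N6, the atom that receives the silicon. Each product is an aldehyde at C4, with N6 bearing the methyl group and the dimethylsilyl group.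

Gaps of 1.0 kcal/mol or less are left uncalled; both members' barriers are counted from the reactant at its lowest located minimum; every barrier below is an electronic energy in the gas phase; no structure is optimised anew for either level: the geometries are those of B3LYP-D3(BJ)/def2-SVP.

For the trifluoromethyl member the barrier at M06-2X/def2-TZVP is 6.2 kcal/mol, for the difluoromethyl member it is 4.8 kcal/mol, a gap of 1.4 kcal/mol with the difluoromethyl member as the lower.

At ωB97M-V/def2-TZVP the barrier is 5.4 kcal/mol for the trifluoromethyl member and 4.1 kcal/mol for the difluoromethyl member; the difluoromethyl member's is the lower by 1.3 kcal/mol.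

The change from M06-2X/def2-TZVP to ωB97M-V/def2-TZVP moves the trifluoromethyl member's barrier by -0.8 kcal/mol and the difluoromethyl member's by -0.7 kcal/mol; the difluoromethyl member's barrier less the trifluoromethyl member's makes a gap of -1.4 kcal/mol before the change and of -1.3 kcal/mol after, a move of 0.1 kcal/mol.

Across 72 counted pairs of 62 reactions in this class, the sizes of the moves have these medians: 1.3 kcal/mol for a barrier, 0.4 kcal/mol for a gap; for eight of ten gaps the move is 0.7 kcal/mol or less; where the gap is called at M06-2X/def2-TZVP, in 51 pairs, the order holds at ωB97M-V/def2-TZVP in 50, turns in none and is too close to call in 1; this pair is one of those counted.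

As for a further pair of this class, the gap at M06-2X/def2-TZVP stands for the gap at ωB97M-V/def2-TZVP, give or take 0.7 kcal/mol in eight cases of ten; a single barrier is another matter: its median move, 1.3 kcal/mol, is at least twice the gap's, 0.4 kcal/mol; the 0.7 kcal/mol comes from the spread of the gaps' moves and holds nothing of the error of either level.

This pair's gap moves by 0.1 kcal/mol, within the 0.7 kcal/mol that eight of ten keep; the difluoromethyl member has the lower barrier at M06-2X/def2-TZVP and at ωB97M-V/def2-TZVP alike: the order holds.

How often such an estimate holds was counted on some computed cases of the class; for further cases it may hold less often.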